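Let us put the step on the board and take our time with it: `C(=C(c1c(ccs1)C)c1c(ccs1)C)CC[N:6]1[C@H](C(O)=O)CCC1.C[CH2:4][Br:3]>>Cc1ccsc1C(=CCC[N@+:6]1([CH2:4]C)CCC[C@H]1C(=O)O)c1sccc1C.[Br-:3]`. What happens here is a halide displacement at carbon by a tertiary amine.

The forecaster reasoned that two neutral partners would become a charged pair. It thought that only the pair's own attraction and a nearby acid hydrogen could ease that separation. The forecaster expected a cost from the fully substituted ring nitrogen next to the carbon with the acid group. The methyl group on C4 should add to that cost. The acid might also rest against the nitrogen lone pair in the reactants, and it would have to let go before attack. The forecaster expected help from the other side, with the acid hydrogen turning toward the departing bromide. The large substrate should ease the growing charge too, and bromide should leave readily. The forecaster concluded that the barrier should lie below that of an unassisted case.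

On the geometry, the forecaster reasoned that the charge separation should make the transition state late. It expected C4-Br3 to be stretched strongly beyond its normal length. N6-C4 should be fairly short, but it should stay clearly longer than a finished bond.

Now the drawing itself, which any of us can read. N6-C4 forms and C4-Br3 breaks. The product carries a positive charge on N6, and the bromide carries the negative charge.

Behind the geometries and energies stands a neural network potential named OrbMol v2. Energies are gas-phase electronic energy, measured from the complex of the two partners, where nothing else is named.

We ask how high the climb is. The calculation returns a barrier of 31.2 kcal/mol. The blind guess of 25.0 kcal/mol for the barrier came out 6.2 kcal/mol too low. The path began from a single initial conformer.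

Let us look at the saddle point itself. The charges and the Wiberg bond orders are those of GFN2-xTB. Here we read an N6-C4 bond order of 0.34 in the transition structure and a C4-Br3 bond order of 0.52. As for where the charge goes, the substrate has given up charge at the saddle point, and the bromoethane has taken up charge at the saddle point. The three atoms at the centre of the change show an angle N6-C4-Br3 of 157° at the transition state.

Now the distances. For the forming bond we have N6-C4 measuring 1.52 Å at the product end and N6-C4 measuring 2.03 Å in the transition structure. The guess of 2.03 Å for N6-C4 came out right to the printed digit. The bond to bromine gives a C4-Br3 length of 1.96 Å at the reactant end and C4-Br3 measuring 2.58 Å at the saddle. The guess of 2.55 Å for C4-Br3 proved 0.03 Å too short. The potential was built to copy ωB97M-V/def2-TZVPD.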